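`CC(=O)[C@@H:2]1[C:9](=O)[O:7][C:8]1=C(C)C`

How far along its path does the saddle point of this step lie, and where does that put it among steps of its kind?

Begin with the four bonds that change, C2-C9, O7-C8, C2-C8 and C9-O7, as the labelled reaction draws them: `CC(=O)[C@@H:2]1[C:9](=O)[O:7][C:8]1=C(C)C>>CC(=O)[CH:2]=[C:8]=C(C)C.O=[C:9]=[O:7]`. As drawn, from left to right, this step is a loss of carbon dioxide from a 4-alkylidene beta-lactone to an allene.

Take the left side atom by atom. The reactant is a four-membered ring of C2, C9, O7 and C8, walked in that order. C9 is a carbonyl carbon, with a double bond to an oxygen outside the ring, and its single bond to the ring oxygen O7 makes the ester link of the lactone. O7 is bonded on its other side to C8. C8 carries a double bond outside the ring to a carbon that bears two methyl groups. C2 completes the ring between C8 and C9; it bears one hydrogen and an acetyl group, and it is drawn as a stereocentre.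

Now go round the ring and mark what happens to each of its four bonds. C2-C9 breaks. O7-C8 breaks. These two stand opposite each other in the ring, so the ring opens at two places and comes apart into two fragments. No bond forms between atoms that were apart as drawn. The other two ring bonds stay and change their order: C2-C8 rises to a double bond, and C9-O7 rises to a double bond.

Read the right side with that in hand. C9 and O7 leave as carbon dioxide, `O=[C:9]=[O:7]`: C9 now holds two oxygens, O7 and the one that was its carbonyl oxygen, each by a double bond. C2, C8 and the carbon with the two methyl groups make up the three-carbon chain of the allene `CC(=O)[CH:2]=[C:8]=C(C)C`. C8 stands in the middle of that chain, with a double bond on each side, one of them the bond to the methyl-bearing carbon that it already had in the reactant. C2 stands at the other end and still bears its hydrogen and its acetyl group.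

Of the two bonds that break, then, C2-C9 joins the acetyl-bearing C2 to the ring carbonyl carbon, and O7-C8 joins the ring oxygen to the carbon that carries the alkylidene double bond.

Energies are electronic, at B3LYP-D3(BJ)/def2-SVP in the gas phase, counted from the minimum at the reactant end of the path; how far a bond has come means the share made of its change in Wiberg bond order between the path's two ends. The step has a barrier of 40.4 kcal/mol and a reaction energy of -8.4 kcal/mol. At the saddle point C2-C9 measures 1.86 Å (bond order 0.48) and O7-C8 measures 2.09 Å (bond order 0.23). The 39 steps of its class, computed alike, have a median of 61% for how far the two breaking bonds have come at the saddle point, and eight of ten lie between 60% and 63%; here it is 62% on the mean: this step lies at the upper edge of that span, within a point of its end. These steps split at their median reaction energy, -3.5 kcal/mol: the more downhill half has its saddle points at a median of 62%, the other half at 61%: within a point of each other: in this class the two halves do not part; this step is of the more downhill half. Three classes, computed alike and ordered by their median reaction energies, each with that median and, behind it, the median of how far the bonds have come at its saddle points: 214 steps of the kind a retro-Diels-Alder loss of dinitrogen from the bicyclic adduct of an azine and an alkene: -35.3 kcal/mol, 39%; 60 steps of the kind a 1,3-dipolar cycloaddition of a nitrile sulfide to a carbonyl group: -23.5 kcal/mol, 32%; this step's own class, 39 steps: -3.5 kcal/mol, 61%. Over the steps of this step's class the bond in C2-C9's place is the further along at the saddle point in 0 of every 100, the one in O7-C8's place in 97; in 3 the two are level or no call can be made; in this step O7-C8 is the further along. Within 2 points of the median of this step's class: there lie eight of ten or more of its steps, and so much a next step of the class has to allow for. At the more reliable ωB97M-V/def2-TZVP the median reaction energy for the 1,3-dipolar cycloaddition of a nitrile sulfide to a carbonyl group would be about -36 kcal/mol in place of -23.5 kcal/mol.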